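Which groups sit at the reacting atoms? In `C[C:9]#[N+:5][N-:8][C:4](C1OCCO1)=[CH2:6]>>C[C:9]1=[N:5][N:8]=[C:4](C2OCCO2)[CH2:6]1`, C9 carries a methyl group and is triply bonded to N5. C6 is a methylene end, doubly bonded to C4. C4 bears a five-membered ring of three carbons and two oxygens, attached through the ring carbon that lies between both oxygens, and its remaining bond goes to N8.

As drawn, from left to right, this step is a 1,5-electrocyclisation of an N-vinyl nitrile imine.

What is each molecule? The reactant is an open chain that runs C9, N5, N8, C4, C6, with a formal positive charge on N5 and a formal negative charge on N8. The product, `CC1=NN=C(C2OCCO2)C1`, carries no formal charges. It is a five-membered ring built from those same five atoms, with its two nitrogens next to each other.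

Which bonds are new, and which are gone? C9-C6 forms and closes the ring, and it is the one new bond between atoms. The drawing has no bond that breaks. N8-C4 rises to a double bond, and C4-C6 drops to a single bond. C9-N5 is triple in the reactant and double in the product. C6 stands in the product as a ring methylene between C4 and C9.

The geometries come from B3LYP-D3(BJ)/def2-SVP and stay the same at both levels; electronic energies in the gas phase are used throughout; reaction energies are differences between the reactant and the product, each at its lowest located minimum. This step's reaction energy reads -38.0 kcal/mol at B3LYP-D3(BJ)/def2-SVP and -49.0 kcal/mol at ωB97M-V/def2-TZVP: the reaction energy shifts by -11.0 kcal/mol. In this class, with 133 steps counted, the median shift is -11.2 kcal/mol, with eight of ten between -12.4 kcal/mol and -10.3 kcal/mol; this step, one of those counted, lies inside that span. On a further step of the class, its reaction energy at B3LYP-D3(BJ)/def2-SVP less 11.2 kcal/mol stands for the one at ωB97M-V/def2-TZVP; 1.2 kcal/mol is the margin (how far that span reaches from its median); the margin tells how well the one level can stand in for the other in this class, not how accurate either is. Worked on this step, -38.0 kcal/mol less 11.2 kcal/mol makes -49.2 kcal/mol; at ωB97M-V/def2-TZVP the calculation gives -49.0 kcal/mol; the two values lie 0.2 kcal/mol apart, inside the margin.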